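I begin with what the forecaster could see: the structures, the bonds that change, the level and the medium. It saw no number of the calculation. So I stand where it stood and look at the same drawing: `CC(C)Cc1ccc[n:6]c1.[CH2:1]1[O:8][O:9]1>>CC(C)Cc1ccc[n+:6]([O-:8])c1.[CH2:1]=[O:9]`. The step drawn here, read from left to right, is an oxidation of a pyridine at nitrogen to its N-oxide by a dioxirane. Partner A is `CC(C)Cc1ccc[n:6]c1`, which bears N6, and partner B is `[CH2:1]1[O:8][O:9]1`, which bears C1, O8 and O9.

I read the drawing slowly. Partner A holds a six-membered ring with a single nitrogen in it and an isobutyl group on a ring carbon. N6 is that nitrogen. Partner B is a ring of three atoms, one carbon and two oxygens. In that ring C1 is bonded to O8 and to O9, and O8 is bonded to O9. Now I compare the two sides. One bond forms and two break. N6-O8 forms. O8-O9 breaks. O8-C1 breaks. O9-C1 rises to a double bond. On the right, N6 carries a positive formal charge and O8 a negative one. So O8 is the atom that changes partners. That much is plain from the structures.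

Now the forecaster's reasoning. The forecaster pictured the nitrogen lone pair attacking O8 along the oxygen-oxygen bond. It reasoned that this bond was weak and would stretch well beyond its normal length. It judged that O8-C1 would stretch only mildly. It argued that breaking O8-C1 too soon would cost a full bond before the carbonyl double bond could repay it. It expected a weak bond to be traded for a carbonyl double bond and a nitrogen-oxygen bond. It concluded that the transition state should sit early, close to the reactants. It expected the barrier to stay down for the same reason.

I turn to the calculation now, and I take one bond at a time. I start with the bond between the two ring oxygens. The optimised ring has O8-O9 measuring 1.49 Å at the reactant end of the path. Next comes O8-O9 measuring 1.94 Å at the transition state. The forecast of 1.92 Å for O8-O9 proved 0.02 Å too short, which counts as a hit.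

I commit to that and go to the second bond on O8. The optimised ring has O8-C1 measuring 1.38 Å at the reactant end of the path. Next comes O8-C1 measuring 1.45 Å at the transition state. The forecast of 1.43 Å for O8-C1 proved 0.02 Å too short, which counts as a hit.

The new bond remains. It shows N6-O8 measuring 1.78 Å and N6-O8 measuring 1.27 Å at the product end of the path.

Lengths alone leave me short of a picture, so I want bond orders too. Charges are IAO charges and bond orders are Wiberg bond orders in the IAO basis, at B3LYP-D3(BJ)/def2-SVP. The computed structure carries a bond order of 0.51 for N6-O8 at the transition state, a bond order of 0.45 for O8-O9 and a bond order of 0.84 for O8-C1. The remaining ring bond carries a bond order of 1.19 for O9-C1.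

How far has each bond come? N6-O8 has made 40% of its change in bond order. O8-O9 has made 55% of its change in bond order. O8-C1 has made 13% of its change in bond order. The three forming and breaking bonds have made 36% of their change in bond order on average. The blind forecast that the transition state would be early holds: this is an early transition state.

What does the whole path look like? The path runs in one stage. As for the two ring bonds on O8, along the path O8-O9 changes before O8-C1.

Next I follow the charge. On the attacking nitrogen I read a charge of -0.28 e on N6 at the reactant end of the path and then a charge of 0.00 e on N6 at the transition state. On the oxygen that stays with carbon I read a charge of -0.23 e on O9 at the reactant end of the path and then a charge of -0.48 e on O9 at the transition state. Between the molecules, partner A has given up 0.48 e of charge at the transition state.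

That leaves the energies. Unless the sentence names something else, read every energy as electronic energy at ωB97X-D/def2-TZVP on geometries from B3LYP-D3(BJ)/def2-SVP in the gas phase and every barrier as measured from the separated molecules. Which pair of frontier orbitals stands nearer in energy? The gap from the HOMO of partner A to the LUMO of partner B at B3LYP-D3(BJ)/def2-SVP, 6.0 eV, is smaller than the gap from the HOMO of partner B to the LUMO of partner A at B3LYP-D3(BJ)/def2-SVP, 6.9 eV.

Now the two ends of the step. The calculation places them apart by a -30.5 kcal/mol reaction energy at ωB97X-D/def2-TZVP//B3LYP-D3(BJ)/def2-SVP in the gas phase, in electronic energy, between the separate, relaxed molecules of the two sides.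

What does it cost to bend each partner into shape? The 1.7 kcal/mol of electronic energy to distort partner A, the 32.5 kcal/mol of electronic energy to distort partner B and the electronic interaction energy of -25.1 kcal/mol between them add up to the barrier of 9.1 kcal/mol in electronic energy above the separated molecules at B3LYP-D3(BJ)/def2-SVP in the gas phase.

One number is left, and it is the one I have been working toward. For the step itself the calculation gives an 18.5 kcal/mol barrier at ωB97X-D/def2-TZVP//B3LYP-D3(BJ)/def2-SVP in the gas phase, in electronic energy, above the separated molecules. The blind forecast of 14.0 kcal/mol for the barrier in electronic energy above the separated molecules at ωB97X-D/def2-TZVP//B3LYP-D3(BJ)/def2-SVP in the gas phase proved 4.5 kcal/mol too low.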